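Two bonds have to be made or broken in `N#CCC/[C:3]([CH2:4]CC#N)=[O+:1]/[O-:9]>>N#CCC/[C:3](=[CH:4]\CC#N)[O:1][OH:9]`: H4-O9 forms and H4-C4 breaks. As drawn, from left to right, this step is a 1,4-shift of a hydrogen from the syn alkyl group of a carbonyl oxide to its end oxygen. The reactant `N#CCC[C:3]([CH2:4]CC#N)=[O+:1][O-:9]` carries two identical arms on C3, each a two-carbon chain that ends in a cyano group. C3 is double-bonded to O1, which bears the formal positive charge, and O1 is singly bonded to the terminal O9, which bears the formal negative charge. These two charges cancel, and the molecule is neutral overall. C4 is the methylene carbon of one arm: it is bonded to C3, holds H4 and a second hydrogen, and carries a cyanomethyl group. In the product `N#CC/[CH:4]=[C:3](\CCC#N)[O:1][OH:9]`, C4-C3 rises to a double bond and C3-O1 drops to a single bond, and no formal charge remains. O9 now bears the former H4, which makes a hydroperoxide group on C3, and C4 is left with one hydrogen beside its cyanomethyl group. Both barriers are electronic energies in the gas phase, counted from the reactant at its lowest located minimum, on geometries from B3LYP-D3(BJ)/def2-SVP. This step's barrier is 16.0 kcal/mol at B3LYP-D3(BJ)/def2-SVP and 17.5 kcal/mol at B3LYP-D3(BJ)/def2-TZVP: it moves by +1.5 kcal/mol. Over 52 steps of the class, computed alike, that change has a median of +1.3 kcal/mol; its middle eight tenths run from +0.6 kcal/mol to +1.8 kcal/mol: this step lies inside that span. The barrier at B3LYP-D3(BJ)/def2-TZVP of a next step computed alike is estimated by its barrier at B3LYP-D3(BJ)/def2-SVP with the class's median added, give or take 0.7 kcal/mol: of the steps counted, eight of ten or more bear that out. Two distances for this step: 1.5 kcal/mol between its barriers at B3LYP-D3(BJ)/def2-SVP and at B3LYP-D3(BJ)/def2-TZVP as they stand, 0.2 kcal/mol once the median is added (17.3 kcal/mol): the latter is within the allowance. This step is one of the 52 steps counted.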